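The question: for the step `c1ccc([N-:1][N+:2]#[CH:6])cc1.FC(F)(F)OC[C:4]#[CH:9]>>FC(F)(F)OC[c:4]1[n:1](-c2ccccc2)[n:2][cH:6][cH:9]1`, how high is the barrier, how long are the two forming bonds at the transition state, and where on the path does that transition state stand?

The forecaster thought that the nitrile imine would be a reactive dipole of high energy meeting an essentially unactivated alkyne. It reasoned that orbital overlap at the carbon end of the dipole would govern the pairing. The forecaster judged that carbon end to be the softer and more reactive terminus. C6-C9 should therefore be the shorter forming bond at the transition state, and N1-C4 should stay clearly longer. The forecaster reasoned that the phenyl group on N1 would spread out the negative charge and make that nitrogen a poorer nucleophile. The forecaster judged the substituted alkyne carbon C4 to be the harder end to approach. Both forming bonds should stay far from their final values in the ring. The forecaster concluded that the transition state would be early. It reasoned that a strongly exergonic ring closure should go with such a point on the path. The forecaster reasoned that the height of the barrier should follow from the reactivity of the dipole.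

Now the calculation, starting again from the drawn structures.

As drawn, from left to right, this step is a 1,3-dipolar cycloaddition of a nitrile imine to an alkyne.

Partner A is `[CH:6]#[N+:2][N-:1]c1ccccc1`, which bears N1, N2 and C6, and partner B is `[CH:9]#[C:4]COC(F)(F)F`, which bears C4 and C9. N1 carries the phenyl ring and is joined to N2, and N2 is joined to C6, which bears one hydrogen. C4 carries the methylene group that bears the trifluoromethoxy group, and C9 is the terminal alkyne carbon with its hydrogen. Two bonds form, C6-C9 and N1-C4, and they close a five-membered ring of C4, N1, N2, C6 and C9.

What can each molecule offer the other? Partner A has the HOMO of partner A at -5.9 eV at B3LYP-D3(BJ)/def2-SVP and the LUMO of partner A at -1.5 eV at B3LYP-D3(BJ)/def2-SVP. Partner B has the HOMO of partner B at -8.0 eV at B3LYP-D3(BJ)/def2-SVP and the LUMO of partner B at 0.0 eV at B3LYP-D3(BJ)/def2-SVP. Pairing filled and empty orbitals across the two molecules, the gap from the HOMO of partner A to the LUMO of partner B at B3LYP-D3(BJ)/def2-SVP, 5.9 eV, is smaller than the gap from the HOMO of partner B to the LUMO of partner A at B3LYP-D3(BJ)/def2-SVP, 6.5 eV.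

The saddle point that joins the two partners to the ring is a true one, located with a single imaginary frequency of 362i cm-1. How high does it stand? Barriers are counted from the complex of the two partners; unless something else is named they are given in free energy (low modes after Grimme, 1 atm), in the gas phase, at ωB97M-V/def2-TZVP//B3LYP-D3(BJ)/def2-SVP. With the saddle point and the minima on both sides kept as optimised at B3LYP-D3(BJ)/def2-SVP, the barrier in free energy (low modes after Grimme, 1 atm) above the complex of the two partners in the gas phase comes to 10.5 kcal/mol at B3LYP-D3(BJ)/def2-SVP, 9.3 kcal/mol at B3LYP-D3(BJ)/6-31G(d), 10.4 kcal/mol at B3LYP-D3(BJ)/def2-TZVP, 13.2 kcal/mol at M06-2X/6-311+G(d,p) and 12.6 kcal/mol at ωB97M-V/def2-TZVP. The blind forecast of 14.0 kcal/mol for the barrier in free energy (low modes after Grimme, 1 atm) above the complex of the two partners at ωB97M-V/def2-TZVP//B3LYP-D3(BJ)/def2-SVP in the gas phase lies 1.4 kcal/mol over the calculated value and counts as a hit.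

The ring closure as a whole comes out with a reaction energy of -97.1 kcal/mol in free energy (low modes after Grimme, 1 atm) between the minima at the two ends of the path at ωB97M-V/def2-TZVP//B3LYP-D3(BJ)/def2-SVP in the gas phase.

Each partner pays to take on its shape at the saddle point, and the electronic distortion energy of partner A at B3LYP-D3(BJ)/def2-SVP in the gas phase, 8.5 kcal/mol, is larger than that of partner B, 4.5 kcal/mol. Set against that cost stands an electronic interaction energy of -11.5 kcal/mol between the two distorted partners at the transition state at B3LYP-D3(BJ)/def2-SVP in the gas phase.

The geometry of the saddle point comes next. The optimised structure has C6-C9 measuring 2.27 Å at the transition state. The forecast of 2.20 Å for C6-C9 is 0.07 Å shorter than the calculated value and counts as a hit. The second forming bond appears as N1-C4 measuring 2.58 Å. The forecast of 2.55 Å for N1-C4 is 0.03 Å shorter than the calculated value and counts as a hit. The finished ring offers the scale, with C6-C9 measuring 1.41 Å at the product end of the path and N1-C4 measuring 1.38 Å.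

How far have the bonds come at the saddle point? The bond orders are of Wiberg's kind, in the IAO basis and the charges are IAO charges, at B3LYP-D3(BJ)/def2-SVP. For the two new bonds the calculation finds C6-C9 with a bond order of 0.24 at the transition state and N1-C4 with a bond order of 0.14. The bonds inherited from the reactants stand at N2-N1 with a bond order of 1.44, C6-N2 with a bond order of 2.14 and C9-C4 with a bond order of 2.64. In terms of progress, C6-C9 has covered 18% of the way to its product bond order, and N1-C4 has covered 11% of the way to its product bond order. The two forming bonds have made 15% of their change in bond order on average. The motion across the saddle point is shared out as well: C6-C9 makes up 88% of the stretching of the two forming bonds in the imaginary mode, and N1-C4 makes up 12% of the stretching of the two forming bonds in the imaginary mode. The structure also shows a synchronicity of 0.76 at the transition state. Along the path the bonds change in one stage. As to the position of the transition state on the path, the blind forecast that the transition state would be early holds: the transition state is early.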